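Groups first. In the tetrazole `COC(=O)C[n:2]1[n:5][n:3][c:8](C(F)(F)F)[n:7]1` a methylene on N2 links that nitrogen to a methyl ester, and a trifluoromethyl group sits directly on C8. The step as drawn: `COC(=O)C[n:2]1[n:5][n:3][c:8](C(F)(F)F)[n:7]1>>COC(=O)C[N-:2][N+:7]#[C:8]C(F)(F)F.[N:5]#[N:3]`. The step drawn here, read from left to right, is a loss of dinitrogen from a 2,5-disubstituted tetrazole to a nitrile imine.

Reading the reactant: the ring has five atoms, four nitrogens and one carbon, and the molecule carries no formal charge. Going round the ring: N2, N5, N3, C8, N7, back to N2. N2 and C8 are the two substituted ring atoms; N5, N3 and N7 bear no group. N7 stands between the two substituted atoms, bonded to N2 and to C8. N5 and N3 stand on the other side, bonded to each other, with N5 on N2 and N3 on C8. The methylene stands between N2 and the ester's carbonyl carbon, and the ester group itself is outside the set of reacting atoms.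

Two bonds break: C8-N3 and N2-N5. These are the two ring bonds that tie the pair N5 and N3 to the rest of the ring. With both gone the ring is open, and that pair leaves as dinitrogen `[N:5]#[N:3]`, with a triple bond between N5 and N3. The other three ring atoms stay joined as the chain N2, N7, C8 in `COC(=O)C[N-:2][N+:7]#[C:8]C(F)(F)F`. N7 and C8 now share a triple bond, and N7 has a formal positive charge. N2, with the methylene and N7 as its neighbours, has a formal negative charge. C8 keeps its trifluoromethyl group.

Geometries from B3LYP-D3(BJ)/def2-SVP; on them electronic energies in the gas phase, barriers from the reactant at its lowest located minimum. Between B3LYP-D3(BJ)/def2-SVP and ωB97M-V/def2-TZVP this step's barrier moves by +7.5 kcal/mol: from 43.2 kcal/mol to 50.7 kcal/mol. Among the 125 steps of its class computed alike the median move is +7.9 kcal/mol; between +6.8 kcal/mol and +9.0 kcal/mol lie eight of ten: this step lies inside that span. Add the class's median to a barrier at B3LYP-D3(BJ)/def2-SVP: in eight of ten or more of these steps the sum lay within 1.1 kcal/mol of the barrier at ωB97M-V/def2-TZVP; on a next step of the class allow for as much. This step's own sum, 51.1 kcal/mol, misses its barrier at ωB97M-V/def2-TZVP by 0.4 kcal/mol: within the allowance.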